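Bonds to break in `CC1(C)C[C@@:9]2(C)[N:2]=[N:8][C@@H:4]1[N:7]=[N:5]2>>CC1(C)C[C:9](C)=[N:2][N:8]=[CH:4]1.[N:7]#[N:5]`: C9-N5 and N7-C4, and no pair of atoms that starts apart ends up bonded.

The step drawn here, read from left to right, is a retro-Diels-Alder loss of dinitrogen from the bicyclic adduct of an azine and an alkene.

The reactant is a bridged bicycle with C9 and C4 as its bridgeheads. Three two-atom bridges join them: the azo unit N8-N2, the azo unit N5-N7, and a carbon bridge made of a methylene group and a quaternary carbon. Each ring of the bicycle is six-membered. C9 carries a methyl group and is bonded to the methylene end of the carbon bridge, to N2 and to N5. C4 carries one hydrogen and is bonded to the quaternary carbon, which has two methyl groups, as well as to N8 and N7. Both bridgeheads are stereocentres as drawn.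

The N5-N7 unit leaves as dinitrogen, and N5-N7 rises to a triple bond. What remains is a six-membered ring with a new azine chain: C9-N2 rises to a double bond, C4-N8 rises to a double bond, and N8-N2 drops to a single bond. C9 now bears a methyl group and C4 a hydrogen, each on a doubly bonded ring carbon that is no longer a stereocentre.

Electronic energies in the gas phase, barriers from the reactant at its lowest located minimum; both levels on geometries from B3LYP-D3(BJ)/def2-SVP. This step's barrier is 9.6 kcal/mol at B3LYP/def2-SVP and 9.9 kcal/mol at B3LYP-D3(BJ)/def2-SVP: it moves by +0.3 kcal/mol. The class's own record, 376 steps computed alike: a median move of +0.3 kcal/mol, eight of ten from +0.1 kcal/mol to +0.6 kcal/mol: this step lies inside that span. In the median the class hardly moves, by +0.3 kcal/mol: what matters is the allowance; the barrier at B3LYP-D3(BJ)/def2-SVP of a next step computed alike is estimated by its barrier at B3LYP/def2-SVP with the class's median added, give or take 0.3 kcal/mol: of the steps counted, eight of ten or more bear that out. This step's own barriers, 9.6 kcal/mol at B3LYP/def2-SVP and 9.9 kcal/mol at B3LYP-D3(BJ)/def2-SVP, differ by 0.3 kcal/mol; once the median is added the distance is 0.0 kcal/mol (the sum: 9.9 kcal/mol): within the allowance. This step is itself among the 376 steps counted.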